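`CCC[NH2+:7][BH3-:5].N#CC[N:1]=[CH2:6]`

A propyl group sits on N7 and a cyanomethyl group sits on N1: that much we can read straight off the board, where we have written `CCC[NH2+:7][BH3-:5].N#CC[N:1]=[CH2:6]>>CCC[NH:7][BH2:5].N#CC[NH:1][CH3:6]`. As drawn, from left to right, this step is a transfer of two hydrogens from an amine borane to an imine. Partner A is `[BH3-:5][NH2+:7]CCC`, which bears H7, H5, B5 and N7, and partner B is `[CH2:6]=[N:1]CC#N`, which bears N1 and C6.

Let us go through the drawing atom by atom. N7 bears H7 and is bonded to B5, and B5 bears H5. On the other molecule, C6 is a methylene end joined by a double bond to N1. Two bonds form, H7-N1 and H5-C6, and two break, H7-N7 and B5-H5. C6-N1 drops to a single bond.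

What would we make of those two groups from the structures alone? The forecaster reasoned that the cyanomethyl group would pull electron density away, making C6 a better hydride acceptor and N1 a weaker base. It reasoned that the propyl group would make the hydrogens on boron somewhat more hydridic and the proton on N7 slightly less acidic. The forecaster concluded that both effects should push the hydride leg ahead of the proton leg, with B5-H5 the bond further along. The forecaster pictured the hydride well on its way to C6 while the proton still sat mostly on N7. For the climb, the forecaster argued that a moderate electronic cost would add to the entropic price of ordering two molecules into one arrangement. It reasoned that the cyanomethyl group should trim the electronic part somewhat.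

Now let us look at the geometry. We start from H7-N7 measuring 1.04 Å at the reactant end of the path and B5-H5 measuring 1.23 Å. The optimised saddle point then has H7-N1 at 1.50 Å and H5-C6 at 1.40 Å and H7-N7 at 1.15 Å and B5-H5 at 1.39 Å at the transition state. The forecast of 1.14 Å for H7-N7 proved 0.01 Å too short, which counts as a hit. For the bond to boron, the forecast of 1.40 Å for B5-H5 proved 0.01 Å too long, which counts as a hit.

Lengths alone give us no common yardstick for four different bonds, so we turn to bond orders. By bond order is meant the Wiberg bond order in the IAO basis, by charge the IAO charge, at B3LYP-D3(BJ)/def2-SVP. How far have the two breaking bonds moved? B5-H5 stands at 48% of its change in bond order at the transition state, and H7-N7 stands at 26% of its change in bond order. The blind forecast that B5-H5 would be further along than H7-N7 at the transition state holds: B5-H5 is further along than H7-N7 at the transition state. On the forming side, H5-C6 stands at 46% of its change in bond order at the transition state, and H7-N1 stands at 26% of its change in bond order. We also want to know how the transfer of H7 goes, and here along the path H7-N1 and H7-N7 change together. Looking along the whole path, along the path the bonds change in one stage. The saddle point is early, and on average the four forming and breaking bonds stand at 37% of their change in bond order at the transition state.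

Which partner gives up electrons? Partner A has given up 0.25 e of charge at the transition state, and partner B has taken up 0.25 e of charge at the transition state.

Next we need energies. The setting, unless another is named: free energy (low modes after Grimme, 1 M), M06-2X/def2-TZVP//B3LYP-D3(BJ)/def2-SVP, the gas phase, with a barrier measured from the separated molecules. What does it cost to bend each partner into shape? The electronic distortion energy of partner B at B3LYP-D3(BJ)/def2-SVP in the gas phase, 12.9 kcal/mol, is smaller than that of partner A, 20.6 kcal/mol. Against that cost we can set an electronic interaction energy of -32.5 kcal/mol between the two distorted partners at the transition state at B3LYP-D3(BJ)/def2-SVP in the gas phase.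

How high is the climb, then? The calculation gives an 18.8 kcal/mol barrier at M06-2X/def2-TZVP//B3LYP-D3(BJ)/def2-SVP in the gas phase, in free energy (low modes after Grimme, 1 M), above the separated molecules. The blind forecast of 25.0 kcal/mol for the barrier in free energy (low modes after Grimme, 1 M) above the separated molecules at M06-2X/def2-TZVP//B3LYP-D3(BJ)/def2-SVP in the gas phase proved 6.2 kcal/mol too high. And where does the step end? On the far side of the saddle point we arrive at a reaction energy of -32.4 kcal/mol at M06-2X/def2-TZVP//B3LYP-D3(BJ)/def2-SVP in the gas phase, in free energy (low modes after Grimme, 1 M), between the separate, relaxed molecules of the two sides.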